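`COC(OC)[C:5]#[C:3][CH2:7][N+:6](C)(C)[O-:9]`

The bonds to make and break are C5-O9 and C7-N6, in `COC(OC)[C:5]#[C:3][CH2:7][N+:6](C)(C)[O-:9]>>COC(OC)[C:5](=[C:3]=[CH2:7])[O:9][N:6](C)C`. As drawn, from left to right, this step is a [2,3] shift of propargylamine N-oxides to O-allenyl hydroxylamines. Notes to self, reactant first: N6 carries the formal plus charge and holds two methyl groups, O9 and the methylene carbon C7, and O9 carries the formal minus charge. C7 is joined to C3, and C3 is triple-bonded to C5. C5 bears a carbon with two methoxy groups and one hydrogen on it. In the step, C5-O9 forms and C7-N6 breaks. As drawn, C5-C3 is a triple bond in the reactant and a double bond in the product, while C3-C7 is a single bond in the reactant and a double bond in the product. Product next: C5, C3 and C7 make up the allene, with C3 in the middle and C7 as its methylene end. C5 holds O9 and the carbon with the two methoxy groups. O9 links C5 to N6, a nitrogen with two methyl groups, and both O9 and N6 are formally neutral in the product. Every structure stays as optimised in the gas phase; a solvent model changes the energy alone; a barrier is counted from the reactant at its lowest located minimum; the level is B3LYP-D3(BJ)/def2-SVP throughout, and the kind of energy is electronic. For this step the calculation gives a barrier of 12.2 kcal/mol in the gas phase and of 15.9 kcal/mol in a conductor-like polarizable continuum model of acetonitrile; the shift with the change of medium is +3.7 kcal/mol. Among the steps counted for the class, 36 in all, the shift of the barrier has +2.7 kcal/mol as its median and +1.8 kcal/mol to +4.4 kcal/mol as the span of eight in ten; this step belongs to those counted and lies within that span. Where a further step of this class comes in, its barrier in the gas phase plus 2.7 kcal/mol stands for the one in the conductor-like model of acetonitrile, plus or minus 1.7 kcal/mol, the farthest that the span runs from its median; no error of a continuum model is in that margin, only the spread of the shift; with 1.7 kcal/mol of margin on 2.7 kcal/mol, eight cases of ten share the sign of the shift, while its size runs from +1.8 kcal/mol to +4.4 kcal/mol: which way is settled, how far is not. Carried out on this step, the rule gives 12.2 kcal/mol plus 2.7 kcal/mol, that is 14.9 kcal/mol, beside 15.9 kcal/mol computed in the conductor-like model of acetonitrile, so that 1.0 kcal/mol lies between the two, inside the margin; without the 2.7 kcal/mol of the rule the gap is 3.7 kcal/mol. B3LYP-D3(BJ)/def2-SVP puts this step's gas-phase barrier too low: on the same geometries ωB97M-V/def2-TZVP gives 21.7 kcal/mol.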